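The bonds come before anything else. I read them off `CC(=O)[N-:5]/[N+:7](C)=[N:4]/C.CC(=O)O[CH:1]=[CH2:6]>>CC(=O)O[C@H:1]1[N:4](C)[N:7](C)[N:5](C(C)=O)[CH2:6]1`. N4-C1 forms. N5-C6 forms. N4-N7 drops to a single bond. C1-C6 drops to a single bond.

Now the atoms themselves. N5 carries the acetyl group and a formal minus charge. N7 is the middle atom, with a methyl group and a formal plus charge. N4 carries a methyl group. C1 carries the acetoxy group, and C6 is the methylene end of the alkene. So the acetoxy carbon bonds to N4, and the methylene end bonds to N5. In the product as drawn, C1, N4, N7, N5 and C6 make a five-membered ring, and both formal charges are gone.

As drawn, from left to right, this step is a 1,3-dipolar cycloaddition of an azimine to an alkene.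

Next I need the saddle point between the two sides. Its shape is exo. I take it, with the minima on both sides, as optimised at B3LYP-D3(BJ)/def2-SVP. Every other level here is a single-point energy on those optimised structures.

That leaves me with open questions. How high is the barrier at the level of the optimisation? What does each single-point level give for it? And how far does each of those lie from the first number?

What follows is electronic energy at B3LYP-D3(BJ)/def2-SVP in the gas phase wherever nothing else is named, with each barrier counted from the separated molecules.

To bring N4 onto C1 and N5 onto C6, the calculation demands a 3.4 kcal/mol barrier in electronic energy above the separated molecules at B3LYP-D3(BJ)/def2-SVP in the gas phase. I go on to the next level, where the step has a 5.1 kcal/mol barrier in electronic energy above the separated molecules at M06-2X/6-31G(d)//B3LYP-D3(BJ)/def2-SVP in the gas phase. The remaining level leaves the step with a 2.2 kcal/mol barrier in electronic energy above the separated molecules at PBE0-D3(BJ)/def2-SVP//B3LYP-D3(BJ)/def2-SVP in the gas phase.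

Now the product side, with the ring closed. I write down a reaction energy in electronic energy between the separate, relaxed molecules of the two sides at B3LYP-D3(BJ)/def2-SVP in the gas phase that comes to -53.5 kcal/mol. The next level in my order brings a reaction energy in electronic energy between the separate, relaxed molecules of the two sides at M06-2X/6-31G(d)//B3LYP-D3(BJ)/def2-SVP in the gas phase that comes to -61.0 kcal/mol. The remaining level brings a reaction energy in electronic energy between the separate, relaxed molecules of the two sides at PBE0-D3(BJ)/def2-SVP//B3LYP-D3(BJ)/def2-SVP in the gas phase that comes to -61.9 kcal/mol.

I return to the barrier and keep the same order of levels, each one set against the level of the optimisation. Set against B3LYP-D3(BJ)/def2-SVP, M06-2X/6-31G(d)//B3LYP-D3(BJ)/def2-SVP raises the barrier, counted from the separated molecules, by 1.7 kcal/mol, both in electronic energy in the gas phase. Then, for the remaining single point, set against B3LYP-D3(BJ)/def2-SVP, PBE0-D3(BJ)/def2-SVP//B3LYP-D3(BJ)/def2-SVP lowers the barrier, counted from the separated molecules, by 1.2 kcal/mol, both in electronic energy in the gas phase. Outside that comparison, ωB97M-V/def2-TZVP, which benchmarks usually find more accurate, gives this step a barrier of 10.1 kcal/mol and a reaction energy of -55.6 kcal/mol on the same geometries.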